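Notes for later, starting from the drawing: `COC(=O)[N-:7][N+:2](C)=[CH2:5].N#CC[C:9]#[CH:6]>>COC(=O)[N:7]1[N:2](C)[CH2:5][C:9](CC#N)=[CH:6]1`. The charged molecule has two neighbouring nitrogens. N7 carries the negative charge and the methyl ester group; N2 carries the positive charge and a methyl group, and it is double-bonded to C5, a methylene end. In the alkyne, C6 is the terminal carbon and keeps its hydrogen, while C9 carries a methylene that bears the cyano group. The ester, the methyl, the hydrogen on C6 and the cyano-bearing methylene all reappear in the product on the same atoms, and the two nitrogens stay bonded to each other. Both formal charges are gone on the right-hand side.

The product holds a five-membered ring. Going round it: N7, N2, C5, C9, C6, and back to N7. Two bonds form: C5-C9 and N7-C6. C5-N2 drops to a single bond. C9-C6 is triple in the alkyne and double in the product. As drawn, from left to right, this step is a 1,3-dipolar cycloaddition of an azomethine imine to an alkyne.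

In the product, C5 is a ring methylene bonded to N2 and C9, and C6 is bonded to N7 and C9, with its hydrogen kept. C5 and C9 stand in different molecules on the left-hand side, as do N7 and C6. For the numbers to come, energies are given in electronic energy at B3LYP-D3(BJ)/def2-SVP in the gas phase, unless something else is named, and a barrier is counted from the complex of the two partners. Likewise, by bond order is meant the Wiberg bond order in the IAO basis, by charge the IAO charge.

Where along the way does the transition state lie? The transition state lies at 36% of the stretch of the path in which the bonds change. How high is that point? The climb to it comes out as a 10.0 kcal/mol barrier at B3LYP-D3(BJ)/def2-SVP in the gas phase, in electronic energy, above the complex of the two partners. Right beside it stands a 12.9 kcal/mol barrier at ωB97M-V/def2-TZVP//B3LYP-D3(BJ)/def2-SVP in the gas phase, in electronic energy, above the complex of the two partners. How far have the two forming bonds come at that point? The two forming bonds have made 25% of their change in bond order at the transition state, on average: by that measure (under 40% early, over 60% late) it is early; where it lies on the way, in per cent of the stretch, is another measure. The path has a single stage.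

Look next at C5 and C9, and at N7 and C6: at 51% of the stretch of the path in which the bonds change the electronic energy at B3LYP-D3(BJ)/def2-SVP in the gas phase is 7.0 kcal/mol above the complex of the two partners, with C5-C9 at 2.14 Å (bond order 0.47), N7-C6 at 2.05 Å (0.46). Then the same two pairs of atoms: at 97% of that stretch the energy is -43.9 kcal/mol, with C5-C9 at 1.56 Å (bond order 0.96), N7-C6 at 1.53 Å (0.99). At 97% of that stretch the path is not yet at its end: the energy there lies 16.7 kcal/mol above the minimum at the product end of the path. The calculation gives a -60.6 kcal/mol reaction energy at B3LYP-D3(BJ)/def2-SVP in the gas phase, in electronic energy, between the minima at the two ends of the path.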